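Look at the drawn reactant with me, `C[C:1](O)([CH:5]=O)[CH:6](C)C`. What sits on the reacting atoms? C1 is a quaternary carbon that carries a methyl group, a hydroxyl group, the aldehyde carbon C5 and the neighbouring carbon C6. C6 carries two methyl groups and the hydrogen H6. On the product side you find the enol `C[C:6](C)=[C:1](C)O` and formaldehyde, `[CH2:5]=O`. Read the bond changes off the two sides. C6-H6 breaks. C5-H6 forms. C1-C5 breaks. C1-C6 rises to a double bond. The reacting atoms H6, C6, C1 and C5 make a ring of four atoms at the transition state.

What would you say of this step with nothing but the drawing in hand? A forecaster who saw only the structures tried it. The forecaster reasoned that a four-membered array for moving a hydrogen while a carbon-carbon bond is cut should be very costly. It thought that the hydroxyl group on C1 and the two methyl groups on C6 could trim that cost, but it expected them to leave the bulk of it standing. On the sequence, the forecaster argued that C6-H6 would have to stretch before C5 could make real contact with H6, so it expected C6-H6 to change before C5-H6. The forecaster pictured the hydrogen well moved and C1-C5 already stretched at the saddle point, and so it expected a late transition state. It also expected one continuous run to the enol and formaldehyde, in one stage.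

Now walk along the computed path. Two conventions come in here, and you need them for all that comes next: energies are given in electronic energy at B3LYP-D3(BJ)/def2-SVP in the gas phase, unless something else is named, and a barrier is counted from the minimum at the reactant end of the path. Also, the charges are IAO charges and the bond orders are of Wiberg's kind, in the IAO basis.

Where does H6 stand on the way up? Keep your eye on its two partners, C6 and C5, and on the carbon-carbon bond beside them: at 26% of the stretch of the path in which the bonds change the electronic energy at B3LYP-D3(BJ)/def2-SVP in the gas phase is 47.7 kcal/mol above the minimum at the reactant end of the path, with C5-H6 at 1.47 Å (bond order 0.26), C6-H6 at 1.32 Å (0.62), C1-C5 at 1.60 Å (0.85).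

Where is the top? In the calculation the transition state comes at 44% of the stretch of the path in which the bonds change. The climb itself is a barrier in electronic energy above the minimum at the reactant end of the path at B3LYP-D3(BJ)/def2-SVP in the gas phase that comes to 63.9 kcal/mol. On the same geometries, the second method finds a barrier in electronic energy above the minimum at the reactant end of the path at ωB97M-V/def2-TZVP//B3LYP-D3(BJ)/def2-SVP in the gas phase that comes to 67.7 kcal/mol. On the height, the blind forecast of 66.0 kcal/mol for the barrier in electronic energy above the minimum at the reactant end of the path at B3LYP-D3(BJ)/def2-SVP in the gas phase lies 2.1 kcal/mol over the calculated value. As for the place of the saddle point, the blind forecast that the transition state would be late does not hold: judged by how far the bond changes have come, the transition state is central.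

Which bond still has work to do beyond the top? Look at C1-C5 and at the hydrogen, now on the formaldehyde side: at 77% of the stretch of the path in which the bonds change the electronic energy at B3LYP-D3(BJ)/def2-SVP in the gas phase is 44.7 kcal/mol above the minimum at the reactant end of the path, with C5-H6 at 1.12 Å (bond order 0.89), C6-H6 at 2.20 Å (0.00), C1-C5 at 1.98 Å (0.30).

Do the bonds change one after the other? For the hydrogen's old bond and the carbon-carbon bond the computed path is clear: along the path C6-H6 changes before C1-C5. The same question for the new bond to hydrogen has its answer too: along the path C5-H6 changes before C1-C5. That leaves the two bonds of H6 itself. The blind forecast that C6-H6 would change before C5-H6 along the path has the numbers leaning in its favour: the bond orders put C6-H6 ahead, though not by enough on every measure for a firm call. And the shape of the whole run? The forecast that the path would run in one stage holds: along the path the bonds change in one stage.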